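`C[Si](C)(C)O[C@H:3]1[CH2:7][CH:2]=[N:5]1`

Which of the bonds C7-C3, C7-C2, N5-C3 and C2-N5 are made and which are broken in `C[Si](C)(C)O[C@H:3]1[CH2:7][CH:2]=[N:5]1>>C[Si](C)(C)O/[CH:3]=[N:5]\[CH:2]=[CH2:7]`? As drawn, from left to right, this step is a four-electron ring opening of a 1-azetine.

One bond breaks: C7-C3, the ring bond between the oxygen-bearing carbon and the methylene carbon. The other three bonds stay in place and change their order. C7-C2 rises to a double bond, N5-C3 rises to a double bond, and C2-N5 drops to a single bond. Every atom pair that is bonded in the product is already bonded in the reactant, so the step makes no connection between atoms that were apart.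

The reactant, `C[Si](C)(C)O[C@H:3]1[CH2:7][CH:2]=[N:5]1`, is a neutral four-membered ring with the atoms C3, C7, C2 and N5 in that order around it, and C2-N5 is its one double bond. C3 is a stereocentre and bears one hydrogen and a trimethylsilyloxy group, joined through oxygen. C7 is a methylene carbon with two hydrogens, C2 bears one hydrogen, and N5 bears nothing beyond its two ring neighbours. The silicon with its three methyl groups lies outside the bonds that change, and the carbon-oxygen bond at C3 is kept.

The product, `[CH2:7]=[CH:2]/[N:5]=[CH:3]\O[Si](C)(C)C`, is an open chain, also neutral. Its new features are a vinyl group on N5, ending in the methylene carbon C7, and the double bond N5-C3. C3 now bears hydrogen and the silyloxy group and is a stereocentre no longer, and the oxygen and C2 are drawn on the same side of N5-C3.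

The geometries come from B3LYP-D3(BJ)/def2-SVP; the barriers, electronic energies in the gas phase, count from the reactant at its lowest located minimum. At B3LYP/def2-SVP this step's barrier is 39.4 kcal/mol, at B3LYP-D3(BJ)/def2-SVP 37.8 kcal/mol: a move by -1.6 kcal/mol. Over 328 steps of the class, computed alike, that change has a median of -0.3 kcal/mol; its middle eight tenths run from -1.3 kcal/mol to +0.3 kcal/mol: this step lies under the lower end of that span. The class's median move, -0.3 kcal/mol, is small: what counts on a next step of this class computed alike is the allowance: the barrier at B3LYP/def2-SVP with the median added came within 1.0 kcal/mol of the barrier at B3LYP-D3(BJ)/def2-SVP in eight of ten or more of these steps. This step's own sum, 39.1 kcal/mol, misses its barrier at B3LYP-D3(BJ)/def2-SVP by 1.3 kcal/mol: more than the allowance.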